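`Fc1c(F)c(F)c([C:2]#[C:8][CH2:6][O:3][S:7]c2ccccc2)c(F)c1F`

Both reactions share one chain of atoms: C2 triple-bonded to C8, C8 joined to the methylene carbon C6, C6 joined to O3, O3 joined to S7, and S7 carrying a phenyl ring. The pentafluorophenyl member is drawn as `Fc1c(F)c(F)c([C:2]#[C:8][CH2:6][O:3][S:7]c2ccccc2)c(F)c1F>>Fc1c(F)c(F)c([C:2](=[C:8]=[CH2:6])[S@@:7](c2ccccc2)=[O:3])c(F)c1F` and the methyl member as `C[C:2]#[C:8][CH2:6][O:3][S:7]c1ccccc1>>C[C:2](=[C:8]=[CH2:6])[S@:7](c1ccccc1)=[O:3]`. In each, C2-S7 forms and C6-O3 breaks. At the end of the step, C2, C8 and C6 stand in a chain of two cumulated double bonds, and S7 carries O3 as a double bond and keeps its phenyl ring. In the calculation, the reacting atoms form a ring of five atoms at the transition state of both members.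

What differs, and where does it sit? The group on C2 is pentafluorophenyl in one reaction and methyl in the other. C2 gains a bond in this step, and the changed group stands directly on that reacting atom. C6, where the other bond breaks, lies two bonds away from C2.

What does this one change do to the barrier? Here the level is ωB97M-V/def2-TZVP//B3LYP-D3(BJ)/def2-SVP in the gas phase, energies are told in electronic energy and a barrier is measured from the minimum at the reactant end of the path, save where something else is named. On that footing, going from the pentafluorophenyl member to the methyl member lowers the barrier in electronic energy above the minimum at the reactant end of the path at ωB97M-V/def2-TZVP//B3LYP-D3(BJ)/def2-SVP in the gas phase by 1.9 kcal/mol, from 26.2 kcal/mol to 24.3 kcal/mol.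

The changed group stands on C2. The bond to ask about next is the new one, C2-S7. How long is it at the saddle point of each member? C2-S7 at the transition state of the methyl member, 2.37 Å, is shorter than that bond at the transition state of the pentafluorophenyl member, 2.42 Å.

And what of the bond that breaks, at the other carbon of the ring? The pentafluorophenyl member has C6-O3 at 2.03 Å at the transition state of the pentafluorophenyl member. The methyl member has C6-O3 at 2.06 Å at the transition state of the methyl member.

Lengths alone leave open how far each bond has changed. By bond order is meant the Wiberg bond order in the IAO basis, at B3LYP-D3(BJ)/def2-SVP. How do the two reactions compare on that measure? The two members are about the same in the share of its change in bond order that C2-S7 has made and the share of its change in bond order that C6-O3 has made, all at the transition state. And where on the path does the saddle point stand? In the calculation, the transition state is central in both members.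

Where does each step end, relative to its start? The reaction energy in electronic energy between the minima at the two ends of the path at ωB97M-V/def2-TZVP//B3LYP-D3(BJ)/def2-SVP in the gas phase for the pentafluorophenyl member, 2.4 kcal/mol, is higher than that for the methyl member, 1.0 kcal/mol.

One question remains: how far does the effect on the barrier hang on the level used for the energies? With the energies taken at the geometry's own level, the pentafluorophenyl reaction comes to a 24.3 kcal/mol barrier in electronic energy above the minimum at the reactant end of the path at B3LYP-D3(BJ)/def2-SVP in the gas phase for the pentafluorophenyl member. The methyl reaction comes to a 22.6 kcal/mol barrier in electronic energy above the minimum at the reactant end of the path at B3LYP-D3(BJ)/def2-SVP in the gas phase for the methyl member. By experiment this kind of rearrangement runs downhill, even where a calculation makes it uphill: in solution, propargylic sulfenates as a rule turn wholly into the allenyl sulfoxides.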